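Which bonds have to be made and broken in `Fc1cccc([C@@H:8]([CH3:1])[O:6][CH:5]=[O:7])c1>>Fc1cccc([CH:8]=[CH2:1])c1.[O:6]=[CH:5][OH:7]`? Read the labels and you have them: H1-O7 forms, while H1-C1 and C8-O6 break. That is one bond made and two lost, but look again, because three further bonds change their order. C1-C8 rises to a double bond, O6-C5 rises to a double bond, and C5-O7 drops to a single bond.

So what are the molecules? On the left you have one, the formate ester `C[C@@H](OC=O)c1cccc(F)c1`. On the right you have two: the fluorostyrene `C=Cc1cccc(F)c1` and formic acid `O=CO`.

The step drawn here, read from left to right, is an ester pyrolysis (syn elimination of an acid from a carboxylic or carbonic ester).

Now go round the reacting atoms one at a time and ask what each one carries. Take C8 to begin with. As drawn it bears four different groups: a hydrogen, the methyl carbon C1, the ester oxygen O6 and a benzene ring. You can see that C8 is a stereocentre in the reactant. In the styrene it keeps its hydrogen and its ring, and it is a stereocentre no longer.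

What about C1? It is the carbon of a methyl group, with three hydrogens on it, and H1 is one of those three. The other two stay where they are, and C1 ends as the methylene end of the vinyl group.

And the formyl carbon C5? It bears one hydrogen of its own, which it keeps, and its two oxygens, O6 and O7. In the reactant O7 is the carbonyl oxygen and O6 the oxygen linking the formyl group to C8. In formic acid the two have traded roles: O6 is the carbonyl oxygen, and O7 carries the former H1 as the hydroxyl oxygen.

Where is the fluorine? It stands on the benzene ring, a six-membered ring as drawn, and one ring carbon lies between the carbon bearing fluorine and the carbon bearing C8. That is a meta relation, and the ring stays as drawn on both sides of the arrow.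

Now trace the atoms that take part: H1 moves from C1 to O7, and at the saddle point H1, C1, C8, O6, C5 and O7 form a ring of six atoms.

A bond's progress is the share made of its change in Wiberg bond order from end to end of the path; the energies, electronic, in the gas phase, at B3LYP-D3(BJ)/def2-SVP, count from the minimum at the reactant end of the path.

41.2 kcal/mol is the barrier, +8.7 kcal/mol the reaction energy.

At the saddle point H1-O7 measures 1.40 Å (bond order 0.30), H1-C1 measures 1.26 Å (bond order 0.54) and C8-O6 measures 2.17 Å (bond order 0.26).

There the three forming and breaking bonds have come 51% of their way on the mean; in its class, 208 steps computed alike, the median is 53% and eight of ten lie between 50% and 55%: this step lies at the lower edge of that span, within a point of its end.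

Cut in two at their median reaction energy, +8.8 kcal/mol, these steps stand so: the less uphill half has its saddle points at a median of 52%, the other half at 53%: within a point of each other: in this class the two halves do not part; this step is of the less uphill half.

Three classes computed alike, in the order of their median reaction energies, each with that median and with the median of how far the bonds have come at its saddle points: an oxidation of a sulfide or thiophene at sulfur by a peracid, 78 steps: -41.9 kcal/mol, 26%; a hetero-Diels-Alder reaction of a diene with a heterodienophile, 617 steps: -15.4 kcal/mol, 43%; this step's class, 208 steps: +8.8 kcal/mol, 53%.

In this step's class the bonds have come within 3 points of the class's median in eight of ten or more of the steps: so much to allow for on a next step of the class. At the more reliable ωB97M-V/def2-TZVP the median reaction energy for the oxidation of a sulfide or thiophene at sulfur by a peracid would be about -52 kcal/mol in place of -41.9 kcal/mol.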